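Look at the drawing with me, and start at the reacting carbon: `CC(C)CC[C@:3]1([Cl:7])[N:1]=[N:9]1>>CC(C)CC[C:3][Cl:7].[N:1]#[N:9]`. What sits on C3? You find the chlorine Cl7 on it, and beside that an isopentyl chain. And on the two nitrogens, N1 and N9? Neither of them carries a substituent.

The step drawn here, read from left to right, is a loss of dinitrogen from a diazirine to a carbene.

The left side is one molecule, `CC(C)CC[C:3]1([Cl:7])[N:1]=[N:9]1`, a three-membered ring of one carbon and two nitrogens. The right side holds two molecules: the carbene `CC(C)CC[C:3][Cl:7]` and dinitrogen `[N:1]#[N:9]`. Which bonds are gone? C3-N1 and C3-N9 both break. Which are new? You find no bond between two atoms that were apart on the left. What you do find is N1-N9, drawn double in the ring and triple in dinitrogen. And at C3 in the carbene, how many bonds do you count as drawn? Two.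

Throughout this class one molecule becomes two; the two reaction energies told here are taken between the separate, relaxed molecules of the two sides, as the product side's energy less the reactant side's; the level is B3LYP-D3(BJ)/def2-SVP in the gas phase, for geometries and harmonic frequencies too. This step's reaction energy is 15.6 kcal/mol in electronic energy and 11.3 kcal/mol with zero-point energy: a correction of -4.3 kcal/mol. The correction is a change in zero-point energy, the energy that every vibration keeps even at absolute zero: two molecules made from one have fewer vibrations together than the one had. Across all classes, over 8,144 computed steps in which one molecule becomes two (none larger than 24 non-hydrogen atoms), the correction has a median of -3.8 kcal/mol, and four in five lie between -5.0 kcal/mol and -2.4 kcal/mol; a step of an unknown class can go by this: take 3.8 kcal/mol off its electronic reaction energy, give or take 1.4 kcal/mol. Narrowed to this class (107 counted steps) the median correction is -4.1 kcal/mol and four in five fall between -4.4 kcal/mol and -3.2 kcal/mol; this step's own correction lies inside that range. With the class known, take 4.1 kcal/mol off a further step's electronic reaction energy to get the one with zero-point energy, with a margin of 0.9 kcal/mol, as far as that range reaches from the median; the two margins come from how far the corrections scatter; the error of the level itself is in neither. For this step the coarser estimate is 11.8 kcal/mol, the computed value 11.3 kcal/mol: 0.5 kcal/mol away, inside the coarser rule's margin of 1.4 kcal/mol. By the class's median, 15.6 kcal/mol less 4.1 kcal/mol, the estimate for this step is 11.5 kcal/mol: a gap of 0.2 kcal/mol to the computed 11.3 kcal/mol, inside the class's margin of 0.9 kcal/mol; here the class's rule comes nearer. On the same geometries the more reliable ωB97M-V/def2-TZVP gives this step an electronic reaction energy of +9.8 kcal/mol.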